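I begin with the drawing. Here is the step: `C[c:7]1[n:8][n:5][cH:1][n:4][n:11]1.CS[C:6]#[C:2]C>>CS[C:6]1=[C:2](C)[C@H:1]2[N:5]=[N:8][C@:7]1(C)[N:11]=[N:4]2`

On the left stands a six-membered ring of two carbons and four nitrogens. C7 carries a methyl group, and C1 carries a hydrogen. Those two ring carbons sit opposite each other, with N8 and N5 on one side and N11 and N4 on the other. The partner holds a carbon-carbon triple bond: C6 carries a methylthio group and C2 carries a methyl group. Now I pair the ends. C7 meets C6, so the ring carbon with the methyl group joins the carbon with the sulfur on it. C1 meets C2, so the ring carbon with the hydrogen joins the carbon with the methyl group. Two bonds form, C7-C6 and C1-C2. On the right, C1 and C7 are bridgeheads, linked by three bridges of two atoms each. C6-C2 is drawn double there, and so are N8-N5 and N11-N4. C7-N8, C7-N11, N5-C1 and N4-C1 are drawn single.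

The step drawn here, read from left to right, is a Diels-Alder reaction of an azine with an alkyne.

Now I fix the frame of the calculation. The saddle point and the minima on both sides were optimised at B3LYP-D3(BJ)/def2-SVP. The other two levels, B3LYP-D3(BJ)/6-31G(d) and B3LYP-D3(BJ)/def2-TZVP, are single points on those geometries. That leaves me two open questions. What does changing the level do to the barrier of this one saddle point? And how high is the barrier at each level?

Before I touch an energy, I settle the convention: unless something else is named, barriers are counted from the separated molecules and given in electronic energy, in the gas phase, at B3LYP-D3(BJ)/def2-SVP.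

I take the basis sets one after another, beginning with B3LYP-D3(BJ)/6-31G(d). With B3LYP-D3(BJ)/def2-SVP as the reference, B3LYP-D3(BJ)/6-31G(d)//B3LYP-D3(BJ)/def2-SVP moves the barrier, counted from the separated molecules, by no more than 0.9 kcal/mol, in electronic energy in the gas phase: the two values count as about the same. Next comes B3LYP-D3(BJ)/def2-TZVP. With B3LYP-D3(BJ)/def2-SVP as the reference, B3LYP-D3(BJ)/def2-TZVP//B3LYP-D3(BJ)/def2-SVP gives a barrier, counted from the separated molecules, that is 2.9 kcal/mol higher, in electronic energy in the gas phase.

Now the barriers themselves. With the saddle point and the minima on both sides kept as optimised at B3LYP-D3(BJ)/def2-SVP, the barrier in electronic energy above the separated molecules in the gas phase comes to 14.4 kcal/mol at B3LYP-D3(BJ)/def2-SVP, 13.5 kcal/mol at B3LYP-D3(BJ)/6-31G(d) and 17.3 kcal/mol at B3LYP-D3(BJ)/def2-TZVP.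

That leaves the energy of the whole step, from the two reactants to the bridged product. I begin where the geometries were made, with a -39.2 kcal/mol reaction energy in electronic energy between the separate, relaxed molecules of the two sides at B3LYP-D3(BJ)/def2-SVP in the gas phase. Beside it I write a -41.2 kcal/mol reaction energy in electronic energy between the separate, relaxed molecules of the two sides at B3LYP-D3(BJ)/6-31G(d)//B3LYP-D3(BJ)/def2-SVP in the gas phase. The third entry is a -33.4 kcal/mol reaction energy in electronic energy between the separate, relaxed molecules of the two sides at B3LYP-D3(BJ)/def2-TZVP//B3LYP-D3(BJ)/def2-SVP in the gas phase.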